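What strikes the eye first in `C[N+:7](=[CH2:8])[N-:1]C(=O)C(F)(F)F.CC[C:4]#[CH:6]>>CC[C:4]1=[CH:6][CH2:8][N:7](C)[N:1]1C(=O)C(F)(F)F`? The forecaster reasoned that the trifluoroacetyl group on N1 would pull electron density out of the dipole.

Which bonds are at stake? The step drawn here, read from left to right, is a 1,3-dipolar cycloaddition of an azomethine imine to an alkyne. Partner A is `[CH2:8]=[N+:7](C)[N-:1]C(=O)C(F)(F)F`, which bears N1, N7 and C8, and partner B is `[CH:6]#[C:4]CC`, which bears C4 and C6. The product is a five-membered ring. Two bonds form, C8-C6 and N1-C4. C8-N7 drops to a single bond, and C6-C4 ends as a double bond.

Which end should bond ahead of the other? The forecaster pictured the filled pi orbital of the alkyne feeding the empty orbital of the dipole. It reasoned that the largest lobe of that empty orbital would sit on C8. The forecaster expected the terminal carbon C6 to reach toward C8 first. It argued that the ethyl group would stabilize positive character developing on C4, and it expected N1-C4 to trail. C8-C6 should therefore be the more advanced bond at the transition state, and N1-C4 should still be loose.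

How high should the climb be? The forecaster reasoned that the acyl group on the dipole would cost some reactivity. It judged the alkyne to be unactivated, and it expected a strongly exothermic ring closure. The forecaster concluded that the step should be neither very fast nor very slow.

Where on the path should the transition state stand? The forecaster assumed long bonds and moderate distortion of the alkyne at that point, and it expected a central position.

What does the saddle point look like? The calculation locates it with a single imaginary frequency of 401i cm-1. The optimised structure has C8-C6 measuring 2.05 Å at the transition state. The forecast of 2.15 Å for C8-C6 is 0.10 Å longer than the calculated value and counts as a hit.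

And across the other gap? The same structure shows N1-C4 measuring 2.61 Å. The forecast of 2.45 Å for N1-C4 is 0.16 Å shorter than the calculated value. The finished ring has C8-C6 measuring 1.50 Å at the product end of the path and N1-C4 measuring 1.44 Å.

How far have the bonds come at the saddle point? Bond orders are Wiberg bond orders in the IAO basis and charges are IAO charges, at B3LYP-D3(BJ)/def2-SVP. The calculation assigns a bond order of 0.40 for C8-C6 at the transition state and a bond order of 0.15 for N1-C4. C8-C6 has covered 40% of the way to its product bond order, and N1-C4 has covered 15% of the way to its product bond order. The two forming bonds have made 27% of their change in bond order on average. The blind forecast that the transition state would be central does not hold: the transition state is early.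

In what sequence do the bonds change? Along the path C8-C6 changes before N1-C4, and along the path the bonds change in one stage. Of the stretching of the two forming bonds in the imaginary mode, C8-C6 makes up 86%.

What has happened to the bonds of the two partners by then? The saddle point carries a bond order of 1.37 for C8-N7 at the transition state and a bond order of 2.49 for C6-C4.

How much charge has crossed between the partners? Partner B has given up 0.06 e of charge at the transition state, and partner A has taken up 0.06 e of charge at the transition state.

What does reaching this shape cost? Unless something else is named, an energy here is an electronic energy with zero-point energy at ωB97M-V/def2-TZVP on geometries from B3LYP-D3(BJ)/def2-SVP in the gas phase and a barrier is counted from the separated molecules. The electronic distortion energy of partner A at B3LYP-D3(BJ)/def2-SVP in the gas phase, 14.1 kcal/mol, is larger than that of partner B, 9.9 kcal/mol. The two distorted partners then meet with an electronic interaction energy of -19.5 kcal/mol between the two distorted partners at the transition state at B3LYP-D3(BJ)/def2-SVP in the gas phase. The 14.1 kcal/mol of electronic energy to distort partner A, the 9.9 kcal/mol of electronic energy to distort partner B and the electronic interaction energy of -19.5 kcal/mol between them add up to the barrier of 4.5 kcal/mol in electronic energy above the separated molecules at B3LYP-D3(BJ)/def2-SVP in the gas phase.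

How much does the whole step release? Between the two sides stands a reaction energy of -55.6 kcal/mol in electronic energy with zero-point energy between the separate, relaxed molecules of the two sides at ωB97M-V/def2-TZVP//B3LYP-D3(BJ)/def2-SVP in the gas phase.

And the height of the climb? The calculation arrives at an 11.2 kcal/mol barrier in electronic energy with zero-point energy above the separated molecules at ωB97M-V/def2-TZVP//B3LYP-D3(BJ)/def2-SVP in the gas phase. The blind forecast of 21.0 kcal/mol for the barrier in electronic energy with zero-point energy above the separated molecules at ωB97M-V/def2-TZVP//B3LYP-D3(BJ)/def2-SVP in the gas phase lies 9.8 kcal/mol over the calculated value.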